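The bonds to be made and broken stand in the labelled reaction `C[C:6](=[O:8])[C:3](O)=[C:1](N)N>>C[C:6]1=[C:3](O)[C:1](N)(N)[O:8]1`: the one new bond is C1-O8, while C3-C1, C3-C6 and C6-O8 each keep their two atoms and change in order. In this step a carbon-oxygen bond forms, a carbon-carbon single bond becomes a double bond, a carbon-carbon double bond becomes a single bond and a carbon-oxygen double bond becomes a single bond; the steps of its class, steps that start from one molecule, taken from a public data set and computed anew, all share this pattern of bonds between the same elements. Of a structure only the changing bonds, and which of them have an atom in common, decide on membership; 9 non-hydrogen atoms is the largest member's size. The reactant is an open chain of four carbons. A methyl group stands on C6, and C6 carries O8 as a ketone oxygen. C6 is joined by a single bond to C3, which bears a hydroxyl group. C3 is in turn doubly bonded to C1, the end of the chain, and C1 bears two amino groups. Two double bonds, C6-O8 and C3-C1, are thus linked through C3-C6, with O8 at one end of this run of four atoms and C1 at the other. Reactant and product are isomers. C1-O8 forms between these two ends, C3-C1 drops to a single bond, C3-C6 rises to a double bond, and C6-O8 drops to a single bond. The product has a ring of four atoms, in the order O8, C1, C3, C6. In this ring, C1 bears both amino groups and has four single bonds, and O8 links C1 with C6. Counted from the minimum at the reactant end of the path: electronic energies, gas phase, geometries from B3LYP-D3(BJ)/def2-SVP throughout. At B3LYP/def2-SVP this step's barrier is 44.1 kcal/mol, at B3LYP-D3(BJ)/def2-SVP 44.8 kcal/mol: a move by +0.7 kcal/mol. The 123 steps of its class computed alike show +0.3 kcal/mol in the median for that change, eight of ten between -0.2 kcal/mol and +0.7 kcal/mol: this step lies at the upper edge of that span. A small median move, +0.3 kcal/mol: the allowance is what to mind; what carries over to a next step computed alike is the barrier at B3LYP/def2-SVP plus the class's median, with an allowance of 0.5 kcal/mol, as an estimate of the barrier at B3LYP-D3(BJ)/def2-SVP: the sum lay that near in eight of ten or more of the steps counted. Left as it stands, this step's 44.1 kcal/mol at B3LYP/def2-SVP lies 0.7 kcal/mol from its barrier at B3LYP-D3(BJ)/def2-SVP; adding the median gives 44.4 kcal/mol and leaves 0.4 kcal/mol: within the allowance. This step is itself among the 123 steps counted.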